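Student: How does this amine expel methane by itself, and where along the way do the bonds change?

Tutor: Start with what the drawing shows. The reactant is `CC(O)[CH:2](C)[NH:1][CH2:7][CH3:9]`. Nitrogen N1 carries one hydrogen and sits between two carbons. On one side is C2, which bears the hydrogen H2, a methyl group and the carbon that carries the hydroxyl group. On the other side is the methylene carbon C7, and C7 carries the terminal methyl carbon C9. The products are methane, `[CH4:9]`, and the fragment `C[C@@H](O)[C-:2](C)[NH+:1]=[CH2:7]`, drawn with a positive N1 doubly bonded to C7 and a negative C2. To get there, C7-C9 breaks, C2-H2 breaks, and C9-H2 forms. C7-N1 rises to a double bond. The reacting atoms H2, C2, N1, C7 and C9 make up a ring of five atoms at the transition state.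

What would one expect from the structures alone? The forecaster reasoned that the hydrogen has to pass between two carbons kept apart by the nitrogen, so the transfer should have a poor geometry. It reasoned that the charge-separated fragment gets no help from the groups on C2, so the transition state should look like the products and come late. The forecaster pictured C9 as almost a free methyl fragment, with C2-H2 already stretched while C9-H2 would still be forming, so that C2-H2 would change before C9-H2. A carbon-carbon cleavage joined to an awkward hydrogen shift and a costly product should, it argued, mean a very demanding climb. It also expected a single passage through one transition state, with no resting place on the way.

Now follow the path. Two conventions come before anything else: energies are given in electronic energy at B3LYP-D3(BJ)/def2-SVP in the gas phase, unless something else is named, and a barrier is counted from the minimum at the reactant end of the path; and charges are IAO charges and bond orders are Wiberg bond orders in the IAO basis.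

Look at the methyl carbon C9 and its two partners, C7 and H2, at a point on the reactant side. 25% into the stretch of the path in which the bonds change, the electronic energy at B3LYP-D3(BJ)/def2-SVP in the gas phase stands at 57.0 kcal/mol above the minimum at the reactant end of the path; C9-H2 is 1.96 Å long (bond order 0.05), C2-H2 is 1.10 Å long (0.87), C7-C9 is 2.25 Å long (0.78).

Next, ask where the top of the path lies. In the calculation, the transition state comes at 61% of the stretch of the path in which the bonds change. On its position: the blind forecast that the transition state would be late does not hold: judged by how far the bond changes have come, the transition state is central. One comparison at that point is available: at the transition state, C7-C9 is further along than C2-H2.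

How high is the top? The path's own level yields a barrier of 77.7 kcal/mol in electronic energy above the minimum at the reactant end of the path at B3LYP-D3(BJ)/def2-SVP in the gas phase. A single-point energy on the same geometry comes out as a barrier of 85.0 kcal/mol in electronic energy above the minimum at the reactant end of the path at ωB97M-V/def2-TZVP//B3LYP-D3(BJ)/def2-SVP in the gas phase. Regarding the height, the blind forecast of 90.0 kcal/mol for the barrier in electronic energy above the minimum at the reactant end of the path at B3LYP-D3(BJ)/def2-SVP in the gas phase lies 12.3 kcal/mol over the calculated value.

Now go past the top and look at the same three contacts again, with your eye on where H2 stands between C2 and C9. 75% into the stretch of the path in which the bonds change, the electronic energy at B3LYP-D3(BJ)/def2-SVP in the gas phase stands at 66.3 kcal/mol above the minimum at the reactant end of the path; C9-H2 is 1.13 Å long (bond order 0.82), C2-H2 is 1.68 Å long (0.15), C7-C9 is 2.58 Å long (0.11).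

That leaves the question of sequence for the two bonds to H2. The computed midpoints say that C2-H2 is half changed at 63% of the stretch of the path in which the bonds change, and C9-H2 is half changed at 63% of that stretch. The blind forecast that C2-H2 would change before C9-H2 along the path stays open: the calculation does not settle it.

Finally, the overall form of the path: the forecast that the path would run in one stage holds: the path has a single stage.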